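`Fc1ccc(/[CH:9]=[S+:2]/[O-:7])cc1.C[C:3]#[C:4]Br`

A fluorophenyl group and one hydrogen sit on C9, which is double-bonded to S2, and S2 carries O7; in the other molecule a methyl group sits on C3 and a bromine on C4, the two carbons of a triple bond: `Fc1ccc(/[CH:9]=[S+:2]/[O-:7])cc1.C[C:3]#[C:4]Br>>C[C:3]1=[C:4](Br)[O:7][S:2][C@H:9]1c1ccc(F)cc1`.

The step drawn here, read from left to right, is a 1,3-dipolar cycloaddition of a sulfine (a thiocarbonyl oxide) to an alkyne. This sulfine has two forms, and this step starts from the one with the larger group on carbon across from the oxygen; its barrier and reaction energy count from that form alone.

Which new bonds does the drawing call for? C9-C3 forms, joining the carbon that bears the fluorophenyl group to the carbon that bears the methyl group. O7-C4 forms, joining the oxygen to the carbon that bears the bromine.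

What becomes of the multiple bonds? C9-S2 drops to a single bond. C3-C4 is a triple bond in the alkyne and a double bond in the product.

What becomes of the formal charges? The sulfine is drawn with a plus charge on S2 and a minus charge on O7, and the product is drawn with no charges.

What does the product look like? It is a five-membered ring with C3, C4, O7, S2 and C9 in that sequence, and C9 is drawn as a stereocentre of one configuration.

Every barrier is taken from the separated molecules; nothing was optimised in a solvent model: the gas-phase geometries are kept, and the energy in such a model is computed on them as they are; all barriers rest on electronic energies from B3LYP-D3(BJ)/def2-SVP.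

The barrier of this step is 11.6 kcal/mol in the gas phase, 13.6 kcal/mol in a conductor-like polarizable continuum model of acetonitrile, and the shift is +2.0 kcal/mol.

Looking at all 695 counted steps of this class, the median shift of the barrier is +3.1 kcal/mol; eight of ten lie between +1.5 kcal/mol and +4.2 kcal/mol; this step, itself counted, lies within that span.

Should a further step of the class come up, add 3.1 kcal/mol to the value in the gas phase, and the result estimates that step's barrier in the conductor-like model of acetonitrile, the margin being 1.6 kcal/mol, the farthest that the span runs from its median; that margin is on the change of medium alone; more than half of the median shift is margin here (1.6 kcal/mol of 3.1 kcal/mol): the direction carries to a further step, the size much less so.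

Worked through for this step, 11.6 kcal/mol plus 3.1 kcal/mol equals 14.7 kcal/mol; in the conductor-like model of acetonitrile the calculation finds 13.6 kcal/mol, a distance of 1.1 kcal/mol, inside the margin; without the 3.1 kcal/mol of the rule the gap is 2.0 kcal/mol. A basis as small as def2-SVP describes oxidised sulfur poorly. On the same geometries the more reliable ωB97M-V/def2-TZVP gives this step a gas-phase barrier of 20.8 kcal/mol.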